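What could the forecaster see, and what not? It had the structures, the four bonds that change, the level and the medium. It had no number from the calculation. I put myself in the same seat and read the drawing.

The whole step is `[H]/N=[CH:1]/[NH:7]CO.C=[CH2:4]>>OC[NH2:7].[H]/N=[CH:1]/[CH:4]=C`. One reactant is `[H]/N=[CH:1]/[NH:7]CO`. There C1 carries an imine nitrogen by a double bond, and it is bonded to N7. N7 carries a hydroxymethyl group. The other reactant is `C=[CH2:4]`, with H4 on C4. Now the products. One is `OC[NH2:7]`, where N7 has the former H4. The other is `[H]/N=[CH:1]/[CH:4]=C`, where C1 is bonded to C4. So I list the changes. C1-C4 forms. N7-H4 forms. H4-C4 breaks. N7-C1 breaks. The four reacting atoms C1, C4, H4 and N7 close a ring of four atoms at the transition state. That much I commit to from the drawing alone.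

Now the forecast. The forecaster reasoned that a four-membered arrangement is a poor setting for the electron pairs. It expected a hydrogen that has to bridge carbon and nitrogen while two carbons approach each other. The forecaster judged that such a step should cost more than one with a wider ring at its transition state. It thought that an electrophilic C1 and a basic N7 should give some help. It also thought that the new conjugation in the product should give some help. Against that, the forecaster argued that the delocalisation of the reactant would be given up and that a strong vinylic bond to hydrogen would have to break. From this balance it guessed its barrier. The forecaster assumed that the two sides should lie close in energy, so it expected a central transition state. From that it inferred that N7-C1 should be stretched past its usual length. It expected H4 to sit between C4 and N7 in about equal measure.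

I turn to the calculation, geometry before anything else. The saddle point shows C1-C4 at 2.27 Å and N7-H4 at 1.13 Å and H4-C4 at 1.68 Å and N7-C1 at 1.52 Å at the transition state.

How far has each bond changed in this one picture? A word on the measures: bond orders are Wiberg bond orders in the IAO basis and charges are IAO charges, at B3LYP-D3(BJ)/def2-SVP on the data set's geometries. The bonds to hydrogen come with an N7-H4 bond order of 0.60 at the transition state and an H4-C4 bond order of 0.22. By length and by bond order, H4 sits nearer to N7 than to C4, not about equally between them as the forecaster expected. The bonds at C1 come with a C1-C4 bond order of 0.31 and an N7-C1 bond order of 0.88. On the shares of change around hydrogen: N7-H4 has made 65% of its change in bond order, and H4-C4 has made 77% of its change in bond order. On the shares at C1: C1-C4 has made 29% of its change in bond order, and N7-C1 has made 29% of its change in bond order. I set these two side by side: at the transition state, N7-C1 and C1-C4 are about equally far along. On the average over the ring: the four forming and breaking bonds have made 50% of their change in bond order on average at the transition state. The calculation also gives a synchronicity of 0.72 at the transition state. For the charges it gives C4 with a charge of -0.47 e at the transition state and H4 with a charge of 0.29 e.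

Now I need energies, and a convention for them: unless something else is named, an energy here is an electronic energy at B3LYP-D3/TZVP in the gas phase, and a barrier is counted from the separate reactants, each as the data set optimised it on its own. The RGD1 data set gives the energies, at B3LYP-D3/TZVP; ours, on the set's geometries, are the bond orders and charges, at B3LYP-D3(BJ)/def2-SVP; the set assigned the saddle point to this reaction with a trained classifier, and it reports no path followed from it at a DFT level. For the forward step the calculation gives a barrier in electronic energy at B3LYP-D3/TZVP in the gas phase (above the separate reactants, each as the data set optimised it on its own) that comes to 71.2 kcal/mol. Between the two sides it gives a -0.8 kcal/mol reaction energy in electronic energy at B3LYP-D3/TZVP in the gas phase (between the molecules of the two sides, each as the data set optimised it on its own). For the way back it gives a reverse barrier of 72.0 kcal/mol in electronic energy at B3LYP-D3/TZVP in the gas phase (above the separate products, each as the data set optimised it on its own).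

Now the verdicts, item by item. On the barrier: the blind forecast of 58.0 kcal/mol for the barrier in electronic energy at B3LYP-D3/TZVP in the gas phase (above the separate reactants, each as the data set optimised it on its own) lies 13.2 kcal/mol under the calculated value. On the position of the transition state: the blind forecast that the transition state would be central holds: this is a central transition state. On the bond to hydrogen at nitrogen: the blind forecast of 1.35 Å for N7-H4 at the transition state is 0.22 Å longer than the calculated value. On the bond between nitrogen and C1: the forecast of 1.98 Å for N7-C1 is 0.46 Å longer than the calculated value. A second calculation, at the more reliable ωB97M-V/def2-TZVP//B3LYP-D3(BJ)/def2-SVP and with each molecule at its lowest located minimum, gives this step a forward barrier of 80.6 kcal/mol.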